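In the reaction `CC[S:9][O:1][CH2:5][C:4]#[C:3]c1ccccc1>>CC[S@@:9](=[O:1])[C:3](c1ccccc1)=[C:4]=[CH2:5]`, an ethyl group sits on S9, and S9 is joined by a single bond to O1; O1 is joined to the methylene carbon C5, and C5 to C4, one end of a carbon-carbon triple bond whose other end, C3, carries a phenyl group. The step drawn here, read from left to right, is a [2,3]-sigmatropic rearrangement of a propargylic sulfenate to an allenyl sulfoxide. The reactant `CC[S:9][O:1][CH2:5][C:4]#[C:3]c1ccccc1` therefore holds a chain of five reacting atoms, running S9, O1, C5, C4, C3, with sulfur at one end and the phenyl-bearing alkyne carbon at the other. C5 carries two hydrogens and no other group, and C4 has no substituent of its own. The ethyl and phenyl groups stand outside the chain, and their bonds to it stay as drawn. The two ends of the chain, S9 and C3, are unbonded in the reactant. Five bonds change in this step: one forms, one breaks and three change order. The new bond C3-S9 forms and joins the two ends of the chain. C5-O1 breaks, which separates the oxygen from the methylene carbon and leaves it on sulfur. O1-S9 rises to a double bond, C4-C5 rises to a double bond, and the triple bond C3-C4 becomes a double bond. At the saddle point, the reacting atoms form a ring of five atoms. In the product `[CH2:5]=[C:4]=[C:3](c1ccccc1)[S@:9](=[O:1])CC`, C4 stands between two double bonds, to C3 and to C5, and C5 is a terminal methylene. C3 now carries the phenyl group and the sulfur, while S9 carries the ethyl group, the doubly bonded O1 and C3, and is drawn with one defined configuration. Electronic energies in the gas phase, barriers from the reactant at its lowest located minimum; both levels on geometries from B3LYP-D3(BJ)/def2-SVP. -4.8 kcal/mol: by so much this step's barrier moves from B3LYP-D3(BJ)/def2-SVP, 21.7 kcal/mol, to B3LYP-D3(BJ)/def2-TZVP, 16.9 kcal/mol. That move has a median of -5.2 kcal/mol in its class (65 steps computed alike) and runs from -6.0 kcal/mol to -4.3 kcal/mol in eight of ten: this step lies inside that span. A next step of this class computed alike: its barrier at B3LYP-D3(BJ)/def2-SVP plus the class's median, give or take 0.9 kcal/mol, is what to expect at B3LYP-D3(BJ)/def2-TZVP: it held in eight of ten or more of these steps. For this step the sum is 16.5 kcal/mol and the barrier at B3LYP-D3(BJ)/def2-TZVP 16.9 kcal/mol: 0.4 kcal/mol apart, within the allowance; taken as it is, the barrier at B3LYP-D3(BJ)/def2-SVP misses that at B3LYP-D3(BJ)/def2-TZVP by 4.8 kcal/mol; this step is one of the 65 steps counted.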